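Which bonds are made and which are broken in `C[O:8][C:4][O:1]C.O=C1OC[CH:3]=[CH:5]1>>C[O:8][C@@:4]1([O:1]C)[C@H:5]2C(=O)OC[C@@H:3]12`, and what does each molecule become?

The step drawn here, read from left to right, is an addition of a singlet carbene to an alkene (cyclopropanation).

The bonds to be made are C4-C5 and C4-C3, both running from the carbene carbon C4 to the two alkene carbons. C5-C3 drops to a single bond, and no bond breaks outright. Two molecules stand on the left side. One is dimethoxycarbene, `C[O:8][C:4][O:1]C`, whose carbon C4 carries two methoxy groups, one through O8 and one through O1, and holds two bonds in all. The other is the unsaturated lactone `O=C1[CH:5]=[CH:3]CO1`, a five-membered ring that contains the ester group and the alkene. At one end of the alkene, C5 bears the carbonyl carbon of the ester group. At the other end, C3 bears the ring methylene carbon, which is bonded to the ring oxygen. One molecule stands on the right side, `COC1(OC)[C@@H]2COC(=O)[C@@H]21`. Its three-membered ring shares one edge with the five-membered lactone ring. C5 and C3 are the two atoms at the ends of that shared edge, and C4 is the third corner of the new ring, where it holds four bonds and bears both methoxy groups.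

The two reaction energies told here are taken between the separate, relaxed molecules of the two sides, as the product side's energy less the reactant side's; the class is one in which two molecules become one; the level is B3LYP-D3(BJ)/def2-SVP in the gas phase, for geometries and harmonic frequencies too; free energies are for ideal gases at 298.15 K, each species at 1 atm.

The correction of this step is +16.7 kcal/mol: its reaction energy is -39.4 kcal/mol in electronic energy and -22.7 kcal/mol in free energy.

The entropy term alone comes to +13.9 kcal/mol: the product is one molecule where two moved and turned freely, and that motion is now vibration; beside the entropy term stands +2.8 kcal/mol of zero-point energy and thermal enthalpy.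

Over 22,021 computed steps of every class in which two molecules become one (up to 28 non-hydrogen atoms), around a median of +18.1 kcal/mol, four in five of the corrections lie from +16.1 kcal/mol to +19.7 kcal/mol; a step of an unknown class can go by this: add 18.1 kcal/mol to its electronic reaction energy, give or take 2.0 kcal/mol. That count is mostly of cycloadditions, though, and a whole class of any kind can lie outside its margin, often at about 15 kcal/mol.

Counting this class alone, 134 steps give a median correction of +16.7 kcal/mol, four in five between +16.1 kcal/mol and +17.2 kcal/mol; the step told here stands inside that range.

The reaction energy in free energy of a further step of this class is estimated by its electronic reaction energy plus 16.7 kcal/mol, the margin being 0.6 kcal/mol, as far as that range reaches from the median; what the margin covers is the correction's spread, not the error of a reaction energy.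

Here the rule by the count of molecules yields -21.3 kcal/mol and the calculation -22.7 kcal/mol: a gap of 1.4 kcal/mol, inside that rule's margin of 2.0 kcal/mol.

With the class's median, -39.4 kcal/mol plus 16.7 kcal/mol, the estimate for this step, -22.7 kcal/mol, meets the computed value to the tenth; of the two the class's rule lands nearer.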